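`Clc1ccccc1C(c1ccccc1Cl)[S@H+:1][SiH2-:8]`

In the reactant, sulfur S1 carries three partners: H1, the silicon Si8, and a carbon that bears two chlorophenyl rings, each with its chlorine on the ring carbon next to the point of attachment. Si8 has two further hydrogens and a formal negative charge, while S1 has a formal positive charge. The reaction as drawn is `Clc1ccccc1C(c1ccccc1Cl)[S@H+:1][SiH2-:8]>>Clc1ccccc1C(c1ccccc1Cl)[S:1][SiH3:8]`. As drawn, from left to right, this step is a shift of a hydrogen from sulfur to silicon in the Lewis adduct of a silylene with a single thiol molecule, the second half of the insertion into the S-H bond, computed in the gas phase. One bond forms and one breaks: Si8-H1 forms and S1-H1 breaks. In the product Si8 carries three hydrogens, S1 keeps its carbon, and neither atom has a formal charge. H1 thus has to cross between two atoms that are already bonded to each other. How long are its two bonds at the saddle point, and which has come further? The charges are IAO charges and the bond orders are of Wiberg's kind, in the IAO basis, at B3LYP-D3(BJ)/def2-SVP. The optimised saddle point has 1.68 Å for Si8-H1 and 1.60 Å for S1-H1 at the transition state. Its bond orders are a bond order of 0.51 for Si8-H1 and a bond order of 0.46 for S1-H1. In terms of progress, Si8-H1 stands at 54% of its change in bond order, and S1-H1 stands at 53% of its change in bond order. Si8-H1 and S1-H1 are about equally far along at the transition state, with a synchronicity of 0.99 at the transition state. The Si8-S1 bond is drawn single on both sides, and the saddle point carries a bond order of 0.76 for Si8-S1 at the transition state. Do the computed charges carry the drawn signs, and what becomes of them on the way to the saddle point? The reactant has S1 with a charge of 0.20 e at the reactant end of the path and Si8 with a charge of -0.07 e. The saddle point has S1 with a charge of -0.02 e at the transition state and Si8 with a charge of 0.16 e. Where does this structure lie between reactant and product? The transition state is central, and the path has a single stage. How high is the climb, and where does the step end? Unless something else is named, barriers are counted from the reactant at its lowest located minimum and given in electronic energy, in the gas phase, at ωB97M-V/def2-TZVP//B3LYP-D3(BJ)/def2-SVP. The calculation gives a 17.7 kcal/mol barrier at ωB97M-V/def2-TZVP//B3LYP-D3(BJ)/def2-SVP in the gas phase, in electronic energy, above the reactant at its lowest located minimum. The step ends with a reaction energy of -45.9 kcal/mol at ωB97M-V/def2-TZVP//B3LYP-D3(BJ)/def2-SVP in the gas phase, in electronic energy, between the reactant and the product, each at its lowest located minimum.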